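Notes for later, one step: `FC(F)(F)[C:7](=[CH2:1])[CH2:3][O:9][C:8]#[N:4]>>FC(F)(F)[C:7]([CH2:1][N:4]=[C:8]=[O:9])=[CH2:3]`.

C7 carries the trifluoromethyl group and is the middle atom of the allyl unit, double-bonded to the methylene end C1 and single-bonded to the methylene C3. C3 carries O9, O9 carries the cyano carbon C8, and C8 is triple-bonded to N4. So the cyano group hangs off one end of the allyl unit through oxygen, and C1 is the free other end. In the product C1 carries N4, C8 sits between N4 and O9 in a cumulated unit, and C7 is double-bonded to C3.

Reading the two drawings side by side: N4-C1 forms and O9-C3 breaks. C3-C7 rises to a double bond and C7-C1 drops to a single bond. C8-O9 rises to a double bond and N4-C8 drops to a double bond. Note to self: the carbon-carbon double bond moves over by one position, and the cyano group, bound through oxygen at one end, ends up bound through nitrogen at the other. C7 keeps its trifluoromethyl group on both sides. The reacting atoms N4, C8, O9, C3, C7 and C1 form a ring of six atoms at the transition state.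

Here is what a blind forecast expected from these structures. The forecaster reasoned that one cyclic transition state should carry the whole shift with no intermediate, so the path should run in one stage. The forecaster expected a large release of energy on going to the isocyanate, and it reasoned that such a step should have an early transition state. The forecaster judged O9-C3 to be the weakest link, and it thought the nitrogen end of the cyano group would be only weakly nucleophilic, so cleavage at oxygen should run ahead of formation of N4-C1. The forecaster expected the trifluoromethyl group to raise the barrier somewhat. The forecaster thought that shifts of this type should run easily, and it guessed a barrier value from these two points.

Now the path. Energies are given in electronic energy at B3LYP-D3(BJ)/def2-SVP in the gas phase, unless something else is named, and a barrier is counted from the minimum at the reactant end of the path. Bond orders are Wiberg bond orders in the IAO basis. At the low end of the path, the things to look at are the gap N4-C1 and the bond O9-C3. 1% into the stretch of the path in which the bonds change, the electronic energy at B3LYP-D3(BJ)/def2-SVP in the gas phase stands at 6.9 kcal/mol above the minimum at the reactant end of the path; N4-C1 is 2.69 Å long (bond order 0.03), O9-C3 is 1.52 Å long (0.80).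

Next question: where along this stretch is the top? The transition state comes at 33% of the stretch of the path in which the bonds change. How high is it? The calculation gives a barrier in electronic energy above the minimum at the reactant end of the path at B3LYP-D3(BJ)/def2-SVP in the gas phase that comes to 16.2 kcal/mol, and beside it stands a barrier in electronic energy above the minimum at the reactant end of the path at ωB97M-V/def2-TZVP//B3LYP-D3(BJ)/def2-SVP in the gas phase that comes to 19.4 kcal/mol. The blind forecast of 23.0 kcal/mol for the barrier in electronic energy above the minimum at the reactant end of the path at B3LYP-D3(BJ)/def2-SVP in the gas phase lies 6.8 kcal/mol over the calculated value.

Then the position of the saddle point. The blind forecast that the transition state would be early holds: judged by how far the bond changes have come, the transition state is early.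

Do N4-C1 and O9-C3 change together or one after the other? O9-C3 reaches half of its change at 30% of the stretch of the path in which the bonds change, and N4-C1 reaches half of its change at 57% of that stretch. At the saddle point itself, O9-C3 is further along than N4-C1 at the transition state. The blind forecast that O9-C3 would change before N4-C1 along the path holds: along the path O9-C3 changes before N4-C1.

On the overall shape, the forecast that the path would run in one stage holds: the path runs in one stage.

Last look, near the product end of the stretch: that same pair of bonds, with the energy beside them. 97% into the stretch of the path in which the bonds change, the electronic energy at B3LYP-D3(BJ)/def2-SVP in the gas phase stands at 16.6 kcal/mol below the minimum at the reactant end of the path; N4-C1 is 1.51 Å long (bond order 0.90), O9-C3 is 2.67 Å long (0.02).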